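We start with what the drawing asks of us: `C[C:3]1=[N+:4]([O-:2])CCC1.C[C:7](C=O)=[CH2:5]>>C[C@:3]12CCC[N:4]1[O:2][C@:7](C)(C=O)[CH2:5]2`. Two bonds form, C3-C5 and O2-C7. C3-N4 drops to a single bond, and C5-C7 drops to a single bond as well. The step drawn here, read from left to right, is a 1,3-dipolar cycloaddition of a nitrone to an alkene.

Let us read the partners slowly. The nitrone is a ring of five atoms. C3 carries a methyl group, O2 is bound to N4, and the formal charges stand on those two atoms: negative on O2, positive on N4. The alkene has a methylene end, C5, and its other end, C7, carries a methyl group and the formyl group. In the product, C3 and C7 are stereocentres, and N4 is a neutral nitrogen bound to O2. The saddle point we take between these two ends is exo, and in it the formyl group is s-cis to the reacting C5-C7 double bond.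

So we have a drawing, and now some questions. How high is the barrier of this step? And when we say "the barrier", which number do we mean? What becomes of it as we change the kind of energy, and what becomes of it as we change the level on the same structures?

We fix our convention now: energies are given in electronic energy at ωB97M-V/def2-TZVP//B3LYP-D3(BJ)/def2-SVP in the gas phase and a barrier is counted from the separated molecules, unless something else is named. On that footing the calculation places before us a barrier of 14.0 kcal/mol at ωB97M-V/def2-TZVP//B3LYP-D3(BJ)/def2-SVP in the gas phase, in electronic energy, above the separated molecules.

Now we walk through the kinds of energy, one at a time. Zero-point energy comes in, and the step shows a barrier of 15.6 kcal/mol at ωB97M-V/def2-TZVP//B3LYP-D3(BJ)/def2-SVP in the gas phase, in electronic energy with zero-point energy, above the separated molecules. As a shift, the barrier, counted from the separated molecules, rises by 1.6 kcal/mol when electronic energy with zero-point energy takes the place of electronic energy at B3LYP-D3(BJ)/def2-SVP in the gas phase. With enthalpy we write down a barrier of 14.8 kcal/mol at ωB97M-V/def2-TZVP//B3LYP-D3(BJ)/def2-SVP in the gas phase, in enthalpy, above the separated molecules.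

The free energy of activation is the free-energy difference between the saddle point and the starting molecules in their standard state. The calculation has a barrier of 29.6 kcal/mol at ωB97M-V/def2-TZVP//B3LYP-D3(BJ)/def2-SVP in the gas phase, in free energy (harmonic, 1 atm), above the separated molecules. As a shift, the barrier, counted from the separated molecules, rises by 15.6 kcal/mol when free energy (harmonic, 1 atm) takes the place of electronic energy at B3LYP-D3(BJ)/def2-SVP in the gas phase. The low modes now get their own treatment, and the board shows a barrier of 29.6 kcal/mol at ωB97M-V/def2-TZVP//B3LYP-D3(BJ)/def2-SVP in the gas phase, in free energy (low modes after Grimme, 1 atm), above the separated molecules. Changing the standard state gives a barrier of 27.7 kcal/mol at ωB97M-V/def2-TZVP//B3LYP-D3(BJ)/def2-SVP in the gas phase, in free energy (harmonic, 1 M), above the separated molecules. Both changes at once give a barrier of 27.8 kcal/mol at ωB97M-V/def2-TZVP//B3LYP-D3(BJ)/def2-SVP in the gas phase, in free energy (low modes after Grimme, 1 M), above the separated molecules.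

Next we hold the structures still and change only the method. Level after level on the same structures (the saddle point and the minima on both sides, from B3LYP-D3(BJ)/def2-SVP), the barrier in electronic energy above the separated molecules in the gas phase reads 7.0 kcal/mol at B3LYP-D3(BJ)/def2-SVP, 13.9 kcal/mol at B3LYP-D3(BJ)/def2-TZVP, 9.7 kcal/mol at M06-2X/6-31G(d) and 14.0 kcal/mol at ωB97M-V/def2-TZVP. Two shifts go with that row. Set against B3LYP-D3(BJ)/def2-SVP, B3LYP-D3(BJ)/def2-TZVP//B3LYP-D3(BJ)/def2-SVP raises the barrier, counted from the separated molecules, by 6.9 kcal/mol; both barriers are in electronic energy in the gas phase. Set against B3LYP-D3(BJ)/def2-SVP, M06-2X/6-31G(d)//B3LYP-D3(BJ)/def2-SVP raises the barrier, counted from the separated molecules, by 2.7 kcal/mol; both barriers are in electronic energy in the gas phase.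

Where does the step lead? The path ends with a reaction energy of -9.0 kcal/mol at B3LYP-D3(BJ)/def2-SVP in the gas phase, in electronic energy, between the minima at the two ends of the path. The step also carries a reaction energy of -17.6 kcal/mol at ωB97M-V/def2-TZVP//B3LYP-D3(BJ)/def2-SVP in the gas phase, in electronic energy, between the minima at the two ends of the path.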